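In `CO[C:6](=O)[C@@:9]1(C)[CH:5]=[CH:7][CH:8]=[C:1]1CC#N>>CO[C:6](=O)[C@@H:5]1[C:9](C)=[C:1](CC#N)[CH:8]=[CH:7]1`, the bond to be made is C6-C5 and the bond to be broken is C6-C9.

The step drawn here, read from left to right, is a [1,5]-sigmatropic shift of an acyl group around a cyclopentadiene ring.

What is the reactant? Its ring has five carbons, C9, C5, C7, C8 and C1, and C9 is the one saturated atom among them. Two double bonds stand in this ring, one between C5 and C7 and one between C8 and C1, and a single bond joins C7 to C8.

What sits at the reacting atoms? C9 is a quaternary stereocentre. It bears a methyl group and the ester group, attached through the carbonyl carbon C6, and its ring neighbours are C5 and C1. C6 bears the carbonyl oxygen and the methoxy oxygen. C5, C7 and C8 each carry one hydrogen. C1 carries a methylene group that ends in the cyano group.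

Which bonds change besides the two named at the start? C5-C7 drops to a single bond, and so does C8-C1. C9-C1 rises to a double bond, and so does C7-C8.

What is new in the product? C5 is now the saturated ring atom and a stereocentre, bearing one hydrogen and the ester group through C6. C9 keeps its methyl group and has become a doubly bonded ring carbon, with C1 as its partner in that double bond. The methylene and cyano groups on C1 are the same on both sides of the arrow.

Gas phase, electronic energies, barriers from the reactant at its lowest located minimum; the geometries come from B3LYP-D3(BJ)/def2-SVP.

This step's barrier is 30.6 kcal/mol at M06-2X/def2-TZVP and 32.0 kcal/mol at ωB97M-V/def2-TZVP: it moves by +1.4 kcal/mol. Eight of ten of the 136 steps of its class computed alike show a move between +1.2 kcal/mol and +1.9 kcal/mol, with a median of +1.6 kcal/mol: this step lies inside that span. Add the class's median to a barrier at M06-2X/def2-TZVP: in eight of ten or more of these steps the sum lay within 0.4 kcal/mol of the barrier at ωB97M-V/def2-TZVP; on a next step of the class allow for as much. For this step the sum is 32.2 kcal/mol and the barrier at ωB97M-V/def2-TZVP 32.0 kcal/mol: 0.2 kcal/mol apart, within the allowance; with nothing added the two barriers lie 1.4 kcal/mol apart; this step is itself among the 136 steps counted.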